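`COC(=O)C[C@@:2]1(C(F)(F)F)[CH2:8][C:7](=O)[O:3]1`

Read from the structures, C2 bears a trifluoromethyl group and a methylene link to a methyl ester, C7 bears a carbonyl oxygen, and C8 is an unsubstituted methylene carbon: `COC(=O)C[C@@:2]1(C(F)(F)F)[CH2:8][C:7](=O)[O:3]1>>COC(=O)C[C:2](C(F)(F)F)=[O:3].O=[C:7]=[CH2:8]`. As drawn, from left to right, this step is a [2+2] cycloreversion of a beta-lactone to a ketene and a carbonyl compound. The reactant side is one molecule, and that molecule holds a four-membered ring. Its ring runs from C2 to C8, on to the carbonyl carbon C7, and through the oxygen O3 back to C2. C2 is drawn as a stereocentre, with a defined configuration. The product side is two molecules. One is a keto ester, in which C2 is the ketone carbon, O3 is the ketone oxygen, and one methylene stands between the ketone and the ester carbonyl. The trifluoromethyl group is attached directly to this ketone carbon, and the stereocentre of the reactant is gone. The other molecule is ketene itself, whose two carbons are C7 and C8 and whose oxygen is the former carbonyl oxygen of the ring. Two bonds break, C8-C2 and O3-C7, and these are opposite edges of the ring. No bond forms between atoms that are unbonded in the reactant. C8-C7 rises to a double bond, and C2-O3 rises to a double bond. The class is one in which one molecule becomes two; both reaction energies are taken between the separate, relaxed molecules of the two sides, the reactant side's energy being taken off the product side's; the geometries, the harmonic frequencies and the energies all come from one level, B3LYP-D3(BJ)/def2-SVP in the gas phase; free energies are for ideal gases at 298.15 K, each species at 1 atm. In electronic energy the reaction energy is 36.0 kcal/mol, in free energy 17.9 kcal/mol: this step's correction comes to -18.1 kcal/mol. One molecule ends as two, so vibration has turned into free motion: the entropy term alone comes to -14.4 kcal/mol; zero-point energy and thermal enthalpy make up the other -3.7 kcal/mol of the correction. Across all classes, over 8,144 computed steps in which one molecule becomes two (none larger than 24 non-hydrogen atoms), the correction has a median of -15.1 kcal/mol, and four in five lie between -17.1 kcal/mol and -13.3 kcal/mol; where no class is known, take 15.1 kcal/mol off the electronic reaction energy and keep a margin of 2.0 kcal/mol. That margin comes from the steps counted, most of which lose a small molecule, and does not hold for every class: many steps that split a molecule take off about 18 kcal/mol. -17.5 kcal/mol is the median correction of 167 counted steps of this one class; four in five of them lie from -18.4 kcal/mol to -16.9 kcal/mol; the step told here stands inside that range. For a further step of the class: take 17.5 kcal/mol off its electronic reaction energy to obtain the one in free energy; margin 0.9 kcal/mol, as far as that range reaches from the median; a margin here is on the correction alone, not on the reaction energy's own accuracy. Worked on this step, the rule by the count of molecules gives 20.9 kcal/mol; computed: 17.9 kcal/mol; 3.0 kcal/mol apart, outside the count's margin of 2.0 kcal/mol. By the class's rule the estimate is 36.0 kcal/mol less 17.5 kcal/mol, or 18.5 kcal/mol: a gap of 0.6 kcal/mol to the computed 17.9 kcal/mol, inside that rule's margin of 0.9 kcal/mol; on this step the class's rule is the closer of the two.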